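Let's start with the groups around the reacting atoms in the reaction as drawn, `COC(=O)[C:8]1=[CH:6][C@@H:1]2[C@@](C)(F)C[C@H:4]1[O:9][C:3]2=O>>COC(=O)[C:8]1=[CH:4]C[C@](C)(F)[CH:1]=[CH:6]1.O=[C:3]=[O:9]`. The step drawn here, read from left to right, is a retro-Diels-Alder loss of carbon dioxide from the bicyclic adduct of a 2-pyrone and an alkene.

What sits where on the left? You can see that C8 carries the methyl ester group and is double-bonded to C6. C1 and C4 are the two bridgeheads, each with one hydrogen and a configuration drawn at the centre. C1 is joined to the ring carbon holding the fluorine and the methyl group, and C4 is joined to the methylene carbon beside that ring carbon. The third bridge between C1 and C4 is made of C3 and O9, and C3 carries a carbonyl oxygen, so this bridge is a lactone link.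

And on the right? You find two molecules. One is a cyclohexadiene, a six-membered carbon ring with two double bonds. Its diene runs through C4, C8, C6 and C1, and on this side C1 and C4 are drawn as plain diene carbons, each with one hydrogen. The other molecule is carbon dioxide, built from C3, O9 and the carbonyl oxygen of C3.

Which bonds are gone? Two bonds break: C1-C3 and C4-O9. Which bonds are new? No fresh pair of atoms is joined. Instead, C1-C6 rises to a double bond, and C8-C4 rises to a double bond. C6-C8 drops to a single bond. O9-C3 rises to a double bond.

All energies are electronic energies in the gas phase; reaction energies are differences between the separate, relaxed molecules of the two sides; only the level of the energy changes: the geometries are those of B3LYP-D3(BJ)/def2-SVP. At M06-2X/def2-TZVP this step's reaction energy is -4.3 kcal/mol; at ωB97M-V/def2-TZVP it is -2.5 kcal/mol, a shift of +1.8 kcal/mol. For this class (384 counted steps), the shift has its median at +1.8 kcal/mol; +1.4 kcal/mol to +2.4 kcal/mol holds eight of ten; among those counted, this step lies inside that span. As to a further step of the class, the class's rule gives its reaction energy at ωB97M-V/def2-TZVP as the one at M06-2X/def2-TZVP plus 1.8 kcal/mol, usually to within 0.6 kcal/mol, as far as that span reaches from the median; the margin tells how well the one level can stand in for the other in this class, not how accurate either is. Worked on this step, -4.3 kcal/mol plus 1.8 kcal/mol makes -2.5 kcal/mol: the value at ωB97M-V/def2-TZVP, to the tenth.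

How often such an estimate holds was counted on some computed cases of the class; for further cases it may hold less often.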